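I have one step in front of me: `O=C1CC[N+:7](=[CH2:1])[N-:5]1.C[C:8]#[C:3]C(F)(F)F>>C[C:8]1=[C:3](C(F)(F)F)[CH2:1][N:7]2CCC(=O)[N:5]21`.

The forecaster's first thought on seeing it was that C1 would be the nucleophilic end of the dipole, a mistake, since in an azomethine imine that end is the terminal nitrogen, here N5.

The step drawn here, read from left to right, is a 1,3-dipolar cycloaddition of an azomethine imine to an alkyne. Partner A is `[CH2:1]=[N+:7]1CCC(=O)[N-:5]1`, which bears C1, N5 and N7, and partner B is `C[C:8]#[C:3]C(F)(F)F`, which bears C3 and C8.

I read the drawing before going on. In partner A a five-membered ring holds a carbonyl group and two linked nitrogens. N7 carries the plus charge and the double bond to the methylene carbon C1. N5 carries the minus charge and sits next to the carbonyl carbon. In partner B the triple bond joins C3, which bears the trifluoromethyl group, to C8, which bears the methyl group. C1-C3 forms. N5-C8 forms. C1-N7 drops to a single bond. C3-C8 is drawn triple on the left and double on the right. The product has two five-membered rings sharing a nitrogen-nitrogen bond.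

Back to the forecast. The forecaster reasoned that the negative charge would spread from N5 through the carbonyl group. The forecaster argued that the trifluoromethyl group would make C3 the electrophilic end of the alkyne, which is probably mistaken, since that group usually makes the far carbon, here C8, the electrophilic one. On the same probably mistaken view, it reasoned that the methyl group would leave C8 the less electrophilic end. From these premises the forecaster concluded that C1 attacking C3 should be the main interaction. It expected C1-C3 to be advanced at the transition state and N5-C8 to trail behind. The forecaster judged that these long contacts would mean an early transition state. It also thought that a strongly exothermic closure would point the same way. The forecaster expected the barrier to be an electronic climb plus the free-energy price of freezing the motions of two molecules.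

Now I turn to the calculation. The saddle point comes with a single imaginary frequency of 310i cm-1. Of the stretching of the two forming bonds in the imaginary mode, C1-C3 makes up 71%. Along the path the bonds change in one stage.

I want a yardstick for the distances. I take C1-C3 at 1.52 Å at the product end of the path and N5-C8 at 1.39 Å.

Now I step back to the saddle point. It has C1-C3 at 2.17 Å at the transition state. The forecast of 2.15 Å for C1-C3 turned out 0.02 Å too short, which counts as a hit. The nitrogen contact is my next stop. The same structure has N5-C8 at 2.35 Å. The forecast of 2.50 Å for N5-C8 turned out 0.15 Å too long, which counts as a hit.

I need one more measure. By bond order is meant the Wiberg bond order in the IAO basis, by charge the IAO charge, at B3LYP-D3(BJ)/def2-SVP. With that settled, I write down a bond order of 0.33 for C1-C3 at the transition state and a bond order of 0.23 for N5-C8. The old multiple bonds show a bond order of 1.41 for C1-N7 and a bond order of 2.41 for C3-C8. Now I set these against their end points. C1-C3 has made 33% of its change in bond order, and N5-C8 has made 21% of its change in bond order. The two forming bonds have made 27% of their change in bond order on average. The blind forecast that the transition state would be early holds: this is an early transition state.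

Next I look at the electrons between the partners. Partner A has given up 0.06 e of charge at the transition state, and partner B has taken up 0.06 e of charge at the transition state. The frontier orbitals are my next stop. Partner A has the HOMO of partner A at -6.2 eV at B3LYP-D3(BJ)/def2-SVP and the LUMO of partner A at -1.7 eV at B3LYP-D3(BJ)/def2-SVP. Partner B has the HOMO of partner B at -8.2 eV at B3LYP-D3(BJ)/def2-SVP and the LUMO of partner B at 0.1 eV at B3LYP-D3(BJ)/def2-SVP. Across the partners I get a gap of 6.3 eV from the HOMO of partner A to the LUMO of partner B at B3LYP-D3(BJ)/def2-SVP. The opposite pairing has a gap of 6.5 eV from the HOMO of partner B to the LUMO of partner A at B3LYP-D3(BJ)/def2-SVP.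

One question stays open, and it is the height. Unless something else is named, an energy here is a free energy (harmonic, 1 M) at ωB97M-V/def2-TZVP on geometries from B3LYP-D3(BJ)/def2-SVP in the gas phase and a barrier is counted from the separated molecules. For the whole step I note a reaction energy of -48.2 kcal/mol at ωB97M-V/def2-TZVP//B3LYP-D3(BJ)/def2-SVP in the gas phase, in free energy (harmonic, 1 M), between the separate, relaxed molecules of the two sides. Now the barrier itself. Level after level on the same structures (the saddle point and the minima on both sides, from B3LYP-D3(BJ)/def2-SVP), the barrier in free energy (harmonic, 1 M) above the separated molecules in the gas phase reads 11.5 kcal/mol at B3LYP-D3(BJ)/def2-SVP, 19.5 kcal/mol at B3LYP/6-31G(d), 10.3 kcal/mol at PBE0-D3(BJ)/def2-SVP, 13.7 kcal/mol at ωB97X-D/def2-SVP and 16.3 kcal/mol at ωB97M-V/def2-TZVP. The blind forecast of 24.0 kcal/mol for the barrier in free energy (harmonic, 1 M) above the separated molecules at ωB97M-V/def2-TZVP//B3LYP-D3(BJ)/def2-SVP in the gas phase turned out 7.7 kcal/mol too high.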